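Question: for the step `O=c1o[cH:9][cH:2][cH:1][c:4]1C(F)(F)F.CS[C:5]#[CH:8]>>CS[C:5]1=[CH:8][C@H:9]2OC(=O)[C@:4]1(C(F)(F)F)[CH:1]=[CH:2]2`, what number is "the barrier", and what does that number depend on?

Two bonds have to be made, C4-C5 and C9-C8, and no bond is drawn as breaking. In the six-membered ring on the left, C4 carries the trifluoromethyl group and is bonded to the carbonyl carbon, while C9 carries a hydrogen and is bonded to the ring oxygen. In the partner, C5 carries the methylthio group and C8 carries a hydrogen. C5-C8 is drawn triple on the left and double on the right. C1-C2 rises to a double bond, and C4-C1 and C2-C9 drop to single bonds.

As drawn, from left to right, this step is a Diels-Alder reaction of a 2-pyrone with an alkyne.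

The structures leave three things open. How high does the saddle point stand above the separated molecules? How far does that figure move from one kind of energy to the next? And where does the step end?

One saddle point stands behind every figure that comes now. The natural start is the bare electronic energy. What follows is electronic energy at ωB97M-V/def2-TZVP on geometries from B3LYP-D3(BJ)/def2-SVP in the gas phase wherever nothing else is named, with each barrier counted from the separated molecules. For this saddle point the calculation gives a 23.2 kcal/mol barrier in electronic energy above the separated molecules at ωB97M-V/def2-TZVP//B3LYP-D3(BJ)/def2-SVP in the gas phase.

Zero-point energy is the next kind to add. The step then has a 24.0 kcal/mol barrier in electronic energy with zero-point energy above the separated molecules at ωB97M-V/def2-TZVP//B3LYP-D3(BJ)/def2-SVP in the gas phase. Taken as a shift, going from electronic energy to electronic energy with zero-point energy at B3LYP-D3(BJ)/def2-SVP in the gas phase moves the barrier, counted from the separated molecules, by 0.8 kcal/mol, which counts as about the same.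

Enthalpy comes after that, and the saddle point carries a 23.5 kcal/mol barrier in enthalpy above the separated molecules at ωB97M-V/def2-TZVP//B3LYP-D3(BJ)/def2-SVP in the gas phase. In the same form, going from electronic energy to enthalpy at B3LYP-D3(BJ)/def2-SVP in the gas phase moves the barrier, counted from the separated molecules, by 0.3 kcal/mol, which counts as about the same.

Free energy is the next kind, at first with every mode harmonic. Here the step has a 37.2 kcal/mol barrier in free energy (harmonic, 1 atm) above the separated molecules at ωB97M-V/def2-TZVP//B3LYP-D3(BJ)/def2-SVP in the gas phase. As a shift, going from electronic energy to free energy (harmonic, 1 atm) at B3LYP-D3(BJ)/def2-SVP in the gas phase raises the barrier, counted from the separated molecules, by 14.0 kcal/mol.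

The soft modes can be treated differently. The treatment after Grimme gives each vibration an entropy between that of a harmonic oscillator and that of a free rotor, the closer to the rotor the softer the vibration, while zero-point energy and enthalpy stay harmonic. With this treatment the step has a 37.7 kcal/mol barrier in free energy (low modes after Grimme, 1 atm) above the separated molecules at ωB97M-V/def2-TZVP//B3LYP-D3(BJ)/def2-SVP in the gas phase. Written as a shift, going from electronic energy to free energy (low modes after Grimme, 1 atm) at B3LYP-D3(BJ)/def2-SVP in the gas phase raises the barrier, counted from the separated molecules, by 14.5 kcal/mol.

The standard state is the remaining choice. With harmonic modes the calculation now places a 35.3 kcal/mol barrier in free energy (harmonic, 1 M) above the separated molecules at ωB97M-V/def2-TZVP//B3LYP-D3(BJ)/def2-SVP in the gas phase at the saddle point. In shift form, going from electronic energy to free energy (harmonic, 1 M) at B3LYP-D3(BJ)/def2-SVP in the gas phase raises the barrier, counted from the separated molecules, by 12.1 kcal/mol. With the Grimme treatment the step carries a 35.8 kcal/mol barrier in free energy (low modes after Grimme, 1 M) above the separated molecules at ωB97M-V/def2-TZVP//B3LYP-D3(BJ)/def2-SVP in the gas phase. Likewise, going from electronic energy to free energy (low modes after Grimme, 1 M) at B3LYP-D3(BJ)/def2-SVP in the gas phase raises the barrier, counted from the separated molecules, by 12.6 kcal/mol.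

Where does the step lead? The path has a -26.5 kcal/mol reaction energy in electronic energy between the minima at the two ends of the path at B3LYP-D3(BJ)/def2-SVP in the gas phase. The step has a -30.4 kcal/mol reaction energy in electronic energy between the minima at the two ends of the path at ωB97M-V/def2-TZVP//B3LYP-D3(BJ)/def2-SVP in the gas phase.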